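I begin with what the forecaster could see. It saw the drawn structures, the bonds that change, the level and the medium. It saw nothing of the calculation's numbers. I take the same drawing.

`c1c(ccc(-c2[c:9]([cH:4][c:7]3OCOc3c2)C(=O)c2cnccc2)c1)S(=O)(=O)C.[CH3:3]>>CS(c1ccc(C2C=C3[C:7]([C@H:4]([CH3:3])[C:9]=2C(c2cnccc2)=O)OCO3)cc1)(=O)=O`

The drawing shows an addition of a small carbon radical to a carbon of a six-membered aromatic ring.

I read the labels. The substrate is on the left and the methyl radical beside it. C3 is the methyl carbon. C4 carries a hydrogen in the reactant and sits in the ring between C7 and C9. C9 bears the ketone group. C7 bears an oxygen of the dioxole ring. C4-C3 forms. In the product as drawn, C7-C4 and C4-C9 each drop to a single bond, and C4 carries both the hydrogen and the methyl carbon. The unpaired electron is drawn on C7.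

Now the forecast. The forecaster reasoned that breaking up the aromatic ring would be the main cost. It expected the new sigma bond to pay this back, and it expected a moderately exothermic step. The forecaster argued that spin on C9 should delocalize into the ketone group. It judged this the strongest stabilizing effect. The forecaster thought that the pyridyl ring and the sulfonyl-bearing aryl group would improve the match with a mildly nucleophilic radical. A dioxole oxygen on C7 should add some further stabilization of the spin. The forecaster concluded that the barrier should lie somewhat below that for methyl adding to plain benzene. It reasoned that an exothermic radical addition should leave the forming bond C4-C3 long at the transition state.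

Now I turn to the calculation. The scale is gas-phase electronic energy, from the separated molecules. The neural network potential OrbMol v2 produced the geometries and energies.

I take the energy question first. This step has a barrier of 5.8 kcal/mol. The blind guess of 7.5 kcal/mol for the barrier was 1.7 kcal/mol too high. One initial conformer underlies the barrier.

Next comes a -19.2 kcal/mol reaction energy between the separate, relaxed molecules of both sides.

I move to the geometry around C4, one bond at a time. The ring bond toward the dioxole side gives C7-C4 of length 1.37 Å at the start of the path, C7-C4 measuring 1.39 Å at the saddle point and C7-C4 measuring 1.47 Å at the product end of the path. The ring bond toward the ketone side gives C4-C9 at 1.41 Å at the reactant end, C4-C9 measuring 1.43 Å in the transition state and C4-C9 measuring 1.52 Å at the product end of the path.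

That leaves the new bond. The product has C4-C3 of length 1.55 Å at the product end. The saddle point has C4-C3 at 2.22 Å at the transition state. The guess of 2.30 Å for C4-C3 was 0.08 Å too long. The potential was built to copy ωB97M-V/def2-TZVPD. A shift fitted to DFT on related steps raised the energy of the separated reactants by four tenths of a kcal/mol.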